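On the structures as drawn, the nitrone `[CH2:8]=[N+:4]([O-:7])CC` has an ethyl group on N4 and a bare methylene end at C8. In the alkyne `[CH:5]#[C:6]CCCC`, the terminal carbon C5 carries a hydrogen, and the internal carbon C6 carries a methylene that starts the chain. The reaction as drawn is `CC[N+:4](=[CH2:8])[O-:7].CCCC[C:6]#[CH:5]>>CCCC[C:6]1=[CH:5][CH2:8][N:4](CC)[O:7]1`, in which C8-C5 and O7-C6 form and a five-membered ring closes.

The second member keeps the nitrone and takes the alkyne `[CH:5]#[C:6]CCC(=O)OC`. The methylene on C6 stands in both members, and the one change is the group attached to that methylene: propyl in one member, (methoxycarbonyl)methyl in the other. This group stands on no reacting atom, but on a neighbour of one. The ester group of the (methoxycarbonyl)methyl member is separated from C6 by two methylene units.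

The forecaster reasoned that the ester group could reach the alkyne only through a weak inductive pull along the saturated chain. The forecaster expected that pull to make the alkyne a marginally better match for the nitrone carbon. The forecaster reasoned that nothing else near the forming bonds would differ. The forecaster expected two barriers of about the same height, with the ester member very slightly lower.

Unless something else is named, an energy here is an electronic energy at ωB97M-V/def2-TZVP on geometries from B3LYP-D3(BJ)/def2-SVP in the gas phase and a barrier is counted from the separated molecules. Turning to the two barriers, the blind forecast that the two barriers would come out about the same does not hold: the barrier in electronic energy above the separated molecules at ωB97M-V/def2-TZVP//B3LYP-D3(BJ)/def2-SVP in the gas phase for the propyl member, 13.2 kcal/mol, is higher than that for the (methoxycarbonyl)methyl member, 10.0 kcal/mol. The blind forecast of 0.3 kcal/mol for the gap between the two barriers in electronic energy above the separated molecules at ωB97M-V/def2-TZVP//B3LYP-D3(BJ)/def2-SVP in the gas phase came out 2.9 kcal/mol too small. Stated from one member to the other, the barrier in electronic energy above the separated molecules at ωB97M-V/def2-TZVP//B3LYP-D3(BJ)/def2-SVP in the gas phase of the propyl member lies 3.2 kcal/mol above that of the (methoxycarbonyl)methyl member.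

The next place to look is the transition state of each member, where C8, C5, C6, O7 and N4 form a ring of five atoms. Bond orders are Wiberg bond orders in the IAO basis, at B3LYP-D3(BJ)/def2-SVP. C6 is the reacting atom that carries the chain. The bond to ask about next is O7-C6, and then C8-C5 at the hydrogen-bearing end of the alkyne. For these two bonds, the two members are about the same in the mean share of their change in bond order that the two forming bonds have made, the share of its change in bond order that C8-C5 has made, the share of its change in bond order that O7-C6 has made and the synchronicity, all at the transition state. The transition state is early in both members.

The drawn products are `CCCC[C:6]1=[CH:5][CH2:8][N:4](CC)[O:7]1` and `CC[N:4]1[CH2:8][CH:5]=[C:6](CCC(=O)OC)[O:7]1`, each holding C8-N4 as a single bond and C5-C6 as a double bond. At the end of the step, the reaction energy in electronic energy between the separate, relaxed molecules of the two sides at ωB97M-V/def2-TZVP//B3LYP-D3(BJ)/def2-SVP in the gas phase for the (methoxycarbonyl)methyl member, -52.7 kcal/mol, and that for the propyl member, -51.9 kcal/mol, are about the same. The barriers also stand on a second footing: the barrier in electronic energy above the separated molecules at B3LYP-D3(BJ)/def2-SVP in the gas phase for the (methoxycarbonyl)methyl member, 2.9 kcal/mol, is lower than that for the propyl member, 7.8 kcal/mol.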